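Trust nothing that the drawing cannot show, and start with the drawing: `C/[CH:1]=[N+:3](/C)[O-:9].C/[N:2]=[CH:8]/CC(F)F>>C[C@H:1]1[N:3](C)[O:9][N:2](C)[C@H:8]1CC(F)F`. On the left, C1 carries a methyl group and one hydrogen and is double-bonded to N3. N3 carries a methyl group of its own and O9, and it bears the formal positive charge. O9 bears the formal negative charge and has no other neighbour. In the partner, N2 carries a methyl group and is double-bonded to C8. C8 carries one hydrogen and a methylene group, and that methylene group leads on to a carbon with two fluorine atoms and one hydrogen. The product as drawn holds a five-membered ring. Its atoms run C1, N3, O9, N2, C8. Two bonds form, C1-C8 and O9-N2. C1-N3 drops to a single bond, and C8-N2 drops to a single bond.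

As drawn, from left to right, this step is a 1,3-dipolar cycloaddition of a nitrone to an imine. This way round is computed here as a rival to the other one; whether partners of these two kinds take it in an experiment is not said here. The path followed here runs through an endo transition state: the methyl group on N2 points to the side of the dipole's middle atom, N3. The drawing stays silent on the height and the timing of all this, so those go to the calculation.

The level is B3LYP-D3(BJ)/def2-SVP in the gas phase and the energies are given in electronic energy, unless something else is named; a barrier is counted from the complex of the two partners. Charges are IAO charges and bond orders are Wiberg bond orders in the IAO basis. Take C1 and C8, then O9 and N2: how far apart do they stand at a point near the front of the stretch in which the bonds change? 2% into the stretch of the path in which the bonds change, the electronic energy at B3LYP-D3(BJ)/def2-SVP in the gas phase stands at 15.0 kcal/mol above the complex of the two partners; C1-C8 is 2.58 Å long (bond order 0.06), O9-N2 is 2.62 Å long (0.04).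

How high does the climb go on the way to joining C1 to C8? The calculation gives a barrier in electronic energy above the complex of the two partners at B3LYP-D3(BJ)/def2-SVP in the gas phase that comes to 31.7 kcal/mol. Beside it stands a barrier in electronic energy above the complex of the two partners at ωB97M-V/def2-TZVP//B3LYP-D3(BJ)/def2-SVP in the gas phase that comes to 35.3 kcal/mol.

Where does the transition state for joining C1 to C8 and O9 to N2 lie? The transition state comes at 51% of the stretch of the path in which the bonds change. How much of the change in bond order in C1-C8 and O9-N2 has been made there? The two forming bonds have made 47% of their change in bond order at the transition state, on average: by that measure (under 40% early, over 60% late) it is central; where it lies on the way, in per cent of the stretch, is another measure. And what do the distances C1-C8 and O9-N2 come to at that very point? 51% into the stretch of the path in which the bonds change, the electronic energy at B3LYP-D3(BJ)/def2-SVP in the gas phase stands at 31.7 kcal/mol above the complex of the two partners; C1-C8 is 1.89 Å long (bond order 0.56), O9-N2 is 2.23 Å long (0.33). The point at 51% of that stretch is not the path's end: its energy stands 17.0 kcal/mol above the minimum at the product end of the path. The step carries a reaction energy of 14.7 kcal/mol in electronic energy between the minima at the two ends of the path at B3LYP-D3(BJ)/def2-SVP in the gas phase.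

Which of the two new bonds has come further at the saddle point? At the transition state, O9-N2 is less advanced than C1-C8. Do C1-C8 and O9-N2 change together, or one after the other? Along the path C1-C8 changes before O9-N2. At what points of the stretch does each bond reach the middle of its change? C1-C8 is half changed at 47% of the stretch of the path in which the bonds change, and O9-N2 is half changed at 64% of that stretch. Along the path the bonds change in one stage.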